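Here is the step as drawn: `Nc1ccc(N2CCCC2)[c:3]c1N(C[CH:7]=[CH2:9])C(=O)c1cccnc1>>Nc1ccc(N2CCCC2)[c:3]2c1N(C(=O)c1cccnc1)C[C@H:7]2[CH2:9]`. I read the groups around the reacting atoms. C3 is a ring carbon with an open valence, and it carries no hydrogen. One ring neighbour of C3 bears the pyrrolidine ring. The other ring neighbour bears the amide nitrogen. An amino group sits on the next ring carbon along. The amide nitrogen also carries a carbonyl group joined to a pyridine ring, and the allyl group. In that allyl group, one methylene separates the nitrogen from C7, the inner alkene carbon. C9 is the terminal alkene carbon.

As drawn, the step is an attack of an aryl radical on an allyl group that closes a five-membered ring.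

Now the bonds. C7-C3 forms. C9-C7 turns into a single bond. In the product, C7 is joined to C3, to C9 and to the methylene on the amide nitrogen. C9 is a methylene carbon with an open valence.

Two questions follow for me. How far apart are C7 and C3 at the saddle point? How far has C9-C7 stretched there? I need a reference for the alkene, so I take the reactant, with C9-C7 of length 1.32 Å in the path's first minimum. The optimised saddle structure has a C7-C3 separation of 2.32 Å at the transition state, alongside C9-C7 measuring 1.34 Å at the saddle point. The product structure has C7-C3 of length 1.52 Å at the path's product end, alongside C9-C7 measuring 1.48 Å at the path's end.

I turn to the energies: how high is the climb, and where does the step finish? For these, the scale is gas-phase free energy (low modes treated after Grimme, 298 K, 1 atm), from the minimum at the start of the path. The origin of both geometries and energies is a neural network potential named OrbMol v2. The climb comes out as a barrier of 3.4 kcal/mol. The step closes with a -33.9 kcal/mol reaction energy, between the minima at either end. One initial conformer underlies the barrier. The potential imitates ωB97M-V with def2-TZVPD.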